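`c1ccc(CC[C@@:3]2([Cl:5])[N:9]=[N:8]2)cc1`

C3-N9 and C3-N8 are the two bonds to break in `c1ccc(CC[C@@:3]2([Cl:5])[N:9]=[N:8]2)cc1>>c1ccc(CC[C:3][Cl:5])cc1.[N:9]#[N:8]`.

The step drawn here, read from left to right, is a loss of dinitrogen from a diazirine to a carbene.

Left side: one molecule, `[Cl:5][C:3]1(CCc2ccccc2)[N:9]=[N:8]1`. One end of it is a three-membered ring of one carbon and two nitrogens, with a double bond between the two nitrogens. At the other end stands a phenyl ring, linked to the three-membered ring through two methylene groups. C3 is the ring carbon: it is bonded to N9 and N8, and it also carries Cl5 and the chain. No atom on this side bears a formal charge as drawn.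

Right side: two molecules. In `[Cl:5][C:3]CCc1ccccc1`, the carbene, C3 is a carbon with two bonds as drawn and no hydrogen on it. The other molecule is `[N:9]#[N:8]`, dinitrogen, made of N9 and N8 alone.

C3-N9 and C3-N8 are gone on the right, and the ring is gone with them. No bond joins two atoms that were unbonded on the left. N9-N8 stands on both sides and rises from a double to a triple bond. Each of N9 and N8 has two drawn neighbours on the left, C3 and the other nitrogen, and on the right the other nitrogen alone.

The geometries, the harmonic frequencies and the energies all come from one level, B3LYP-D3(BJ)/def2-SVP in the gas phase; both reaction energies are differences between the separate, relaxed molecules of the two sides, product side less reactant side; throughout this class one molecule becomes two; 298.15 K, every species an ideal gas at 1 atm.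

This step's reaction energy is 14.2 kcal/mol in electronic energy and -0.6 kcal/mol in free energy: a correction of -14.8 kcal/mol.

One molecule ends as two, so vibration has turned into free motion: the entropy term alone comes to -11.9 kcal/mol; zero-point energy and thermal enthalpy make up the other -2.9 kcal/mol of the correction.

Class aside, over 8,144 computed steps in which one molecule becomes two, none larger than 24 non-hydrogen atoms, the median correction is -15.1 kcal/mol, four in five from -17.1 kcal/mol to -13.3 kcal/mol; for a similar step of a class not counted here: take 15.1 kcal/mol off its electronic reaction energy; margin 2.0 kcal/mol. The margin is too narrow for some kinds of splitting, though, which take off about 18 kcal/mol.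

Narrowed to this class (107 counted steps) the median correction is -14.3 kcal/mol and four in five fall between -14.8 kcal/mol and -12.9 kcal/mol; this step lies at the lower end of that range.

For a further step of the class: take 14.3 kcal/mol off its electronic reaction energy to obtain the one in free energy; margin 1.4 kcal/mol (how far that range reaches from its median); neither margin says how accurate a reaction energy is at this level: each measures the spread of the correction.

On this step the coarser rule gives -0.9 kcal/mol against -0.6 kcal/mol computed: 0.3 kcal/mol apart, inside the coarser rule's margin of 2.0 kcal/mol.

The class's rule, worked likewise: 14.2 kcal/mol less 14.3 kcal/mol gives -0.1 kcal/mol, 0.5 kcal/mol from the computed -0.6 kcal/mol, inside the class's margin of 1.4 kcal/mol; here the coarser rule comes nearer. This step's electronic reaction energy is better taken from ωB97M-V/def2-TZVP, which on the same geometries gives +7.8 kcal/mol.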